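A: Start from the drawing, `C[C@@H:3]([OH:9])[C@@H:7](O)[CH:6]=[O:8]`. C3 carries a methyl group and the hydroxyl O9-H9. Its neighbour C7 carries a second hydroxyl and the aldehyde carbon C6, which is double-bonded to O8.

B: And the products?

A: `C[CH:3]=[O:9]` and `O/[CH:7]=[CH:6]\[OH:8]`. O9-H9 breaks, O8-H9 forms and C3-C7 breaks. C3-O9 rises to a double bond, C7-C6 rises to a double bond, and C6-O8 drops to a single bond. The reacting atoms H9, O9, C3, C7, C6 and O8 make a ring of six atoms at the transition state.

B: What would one expect from that alone?

A: The forecaster reasoned that the hydrogen shift should come first. It reasoned that taking H9 off O9 and putting it on O8 would weaken C3-C7. The forecaster pictured the carbon-carbon cleavage as continuing out of that motion, so it expected no intermediate. It expected a costly climb, because the forecaster thought the ring would be demanding to reach and nothing in the gas phase would steady a polarised saddle point. The forecaster judged the step to be uphill, so it expected the transition state to be shifted toward the products.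

B: Then conventions before any number.

A: On energies, unless something else is named, an energy here is an electronic energy at B3LYP-D3(BJ)/def2-SVP in the gas phase, and a barrier is counted from the minimum at the reactant end of the path. On the bonds, bond orders are Wiberg bond orders in the IAO basis and charges are IAO charges.

B: Where do H9 and the two carbons stand in the middle of the stretch?

A: At this level, 50% into the stretch of the path in which the bonds change, the energy at B3LYP-D3(BJ)/def2-SVP stands at 28.1 kcal/mol; O8-H9 is 1.46 Å long (bond order 0.21), O9-H9 is 1.04 Å long (0.65), C3-C7 is 2.18 Å long (0.42).

B: And where does the saddle point sit?

A: At this level, the transition state lies at 59% of the stretch of the path in which the bonds change. On its position: the blind forecast that the transition state would be late does not hold: the saddle point is central.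

B: Which change comes first, the hydrogen or the carbon-carbon bond?

A: On the sequence: the forecast that O8-H9 would change before C3-C7 along the path has the numbers leaning against it: they put C3-C7 ahead, though not by enough on every measure for a firm call.

B: What can be said at the saddle point itself?

A: There, at the transition state, O8-H9 is less advanced than C3-C7, and O9-H9 and O8-H9 are about equally far along at the transition state.

B: How high is the top?

A: The path's own level gives a barrier of 29.6 kcal/mol in electronic energy above the minimum at the reactant end of the path at B3LYP-D3(BJ)/def2-SVP in the gas phase, and a second level on the same geometry gives a barrier of 35.8 kcal/mol in electronic energy above the minimum at the reactant end of the path at ωB97M-V/def2-TZVP//B3LYP-D3(BJ)/def2-SVP in the gas phase. On the height: the blind forecast of 40.0 kcal/mol for the barrier in electronic energy above the minimum at the reactant end of the path at B3LYP-D3(BJ)/def2-SVP in the gas phase came out 10.4 kcal/mol too high.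

B: Now the product end. Look at H9 between its two oxygens and at the gap between C3 and C7.

A: At this level, 98% into the stretch of the path in which the bonds change, the energy at B3LYP-D3(BJ)/def2-SVP stands at 18.3 kcal/mol; O8-H9 is 1.00 Å long (bond order 0.74), O9-H9 is 1.66 Å long (0.12), C3-C7 is 2.62 Å long (0.06).

B: Does anything interrupt the way there?

A: On the shape of the path: the blind forecast that the path would run in one stage holds: the path runs in one stage.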